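The five-membered ring of `C=[N+]1CCC(=O)[N-]1` carries a carbonyl group, two methylene groups and two adjacent nitrogen atoms. In the labelled form `O=C1CC[N+:1](=[CH2:4])[N-:7]1`, N1 bears a formal positive charge and a double bond to the exocyclic methylene carbon C4, while N7 bears a formal negative charge and stands next to the carbonyl carbon. C4 and N7 are the two ends of this unit, with N1 between them. The other molecule, `COC(=O)O[CH:3]=[CH2:2]`, is an alkene: C3 carries the methoxycarbonyloxy group through its oxygen, and C2 is a terminal methylene carbon. The reaction as drawn is `O=C1CC[N+:1](=[CH2:4])[N-:7]1.COC(=O)O[CH:3]=[CH2:2]>>COC(=O)O[C@H:3]1[CH2:4][N:1]2CCC(=O)[N:7]2[CH2:2]1`.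

The step drawn here, read from left to right, is a 1,3-dipolar cycloaddition of an azomethine imine to an alkene. Two bonds form, C4-C3 and N7-C2. In the same step, C4-N1 drops to a single bond, and C3-C2 drops to a single bond. N1 and N7 stay bonded to each other, so a new ring closes, and the product `COC(=O)O[C@H:3]1[CH2:4][N:1]2CCC(=O)[N:7]2[CH2:2]1` holds two rings that share N1 and N7. C3 keeps the methoxycarbonyloxy group. The transition state of this step is endo, with the methoxycarbonyloxy group as the reference group.

For the energies, unless something else is named, barriers are counted from the complex of the two partners and given in electronic energy, in the gas phase, at B3LYP-D3(BJ)/def2-SVP. Throughout, the charges are IAO charges and the bond orders are of Wiberg's kind, in the IAO basis. The path runs in one stage. The atoms to look at along the path are the pairs C4, C3 and N7, C2, the ends that the two new bonds join. 1% of the way along the stretch of the path in which the bonds change, the electronic energy at B3LYP-D3(BJ)/def2-SVP in the gas phase lies 4.9 kcal/mol above the complex of the two partners; C4-C3 measures 2.77 Å (bond order 0.05), N7-C2 measures 2.65 Å (0.05).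

Where does the transition state lie? The transition state lies at 47% of the stretch of the path in which the bonds change. How high does it stand? The calculation gives a 15.0 kcal/mol barrier above the complex of the two partners, in electronic energy at B3LYP-D3(BJ)/def2-SVP in the gas phase. Beside it stands a 17.2 kcal/mol barrier above the complex of the two partners, in electronic energy at ωB97M-V/def2-TZVP//B3LYP-D3(BJ)/def2-SVP in the gas phase. How far have the two forming bonds come there? Early or late is judged here by the bond orders: on average the two forming bonds have come 37% of their way at the transition state (early under 40%, late over 60%), which makes it early; the place on the way, in per cent of the stretch, is a second measure.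

The bonds to look at next are again C4-C3 and N7-C2. 51% of the way along the stretch of the path in which the bonds change, the electronic energy at B3LYP-D3(BJ)/def2-SVP in the gas phase lies 14.8 kcal/mol above the complex of the two partners; C4-C3 measures 2.09 Å (bond order 0.47), N7-C2 measures 2.18 Å (0.38). At 51% of that stretch the path is not yet at its end: the energy there lies 47.8 kcal/mol above the minimum at the product end of the path. The step has a reaction energy that comes to -33.0 kcal/mol between the minima at the two ends of the path, in electronic energy at B3LYP-D3(BJ)/def2-SVP in the gas phase.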